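The drawing to start from is `CC(=O)[N-:8]/[N+:6](C)=[N:1]/C(F)(F)F.C[C:7]#[CH:3]>>CC(=O)[N:8]1[N:6](C)[N:1](C(F)(F)F)[C:7](C)=[CH:3]1`. The acetyl group sits on N8, which carries the formal negative charge. The middle nitrogen, N6, bears a methyl group and the formal positive charge, and N1 at the far end bears the trifluoromethyl group. On the alkyne, C7 bears a methyl group and C3 bears a hydrogen. As drawn, from left to right, this step is a 1,3-dipolar cycloaddition of an azimine to an alkyne. The new bonds are N1-C7 and N8-C3. The product holds a five-membered ring of three nitrogens and two carbons.

From the structures one would expect N8 to act as the nucleophilic end and reach for the terminal carbon C3. The forecaster reasoned that the trifluoromethyl group makes N1 the electrophilic end. It expected N1 to pair with C7, the alkyne carbon it thought richer in electrons, a ranking that is probably mistaken, as the methyl group pushes the pi electrons towards the terminal C3. On the forecaster's premise, that matching should keep the barrier down. Against this, the acetyl group would have to give up part of its hold on the terminal charge. The forecaster judged propyne a poor acceptor as well. The forecaster concluded that the barrier should sit above those of the most reactive dipoles and stay clear of a thermal limit. The forecaster reasoned that trading the alkyne pi bond and the weak pi system of a charged, high-energy dipole for two new single bonds to nitrogen should make the step strongly downhill.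

To put energies on this, the level is ωB97M-V/def2-TZVP//B3LYP-D3(BJ)/def2-SVP in the gas phase and the energies are given in electronic energy, unless something else is named; a barrier is counted from the separated molecules. The calculation finds a barrier of 14.0 kcal/mol in electronic energy above the separated molecules at ωB97M-V/def2-TZVP//B3LYP-D3(BJ)/def2-SVP in the gas phase. The blind forecast of 15.0 kcal/mol for the barrier in electronic energy above the separated molecules at ωB97M-V/def2-TZVP//B3LYP-D3(BJ)/def2-SVP in the gas phase lies 1.0 kcal/mol over the calculated value and counts as a hit.

Next comes a barrier of 15.1 kcal/mol in electronic energy with zero-point energy above the separated molecules at ωB97M-V/def2-TZVP//B3LYP-D3(BJ)/def2-SVP in the gas phase. Then there is a barrier of 14.5 kcal/mol in enthalpy above the separated molecules at ωB97M-V/def2-TZVP//B3LYP-D3(BJ)/def2-SVP in the gas phase. The free energy of activation is the free-energy difference between the saddle point and the separated molecules, the quantity that governs the rate of the step. The harmonic treatment yields a barrier of 26.7 kcal/mol in free energy (harmonic, 1 atm) above the separated molecules at ωB97M-V/def2-TZVP//B3LYP-D3(BJ)/def2-SVP in the gas phase. The treatment of the low modes brings a barrier of 27.2 kcal/mol in free energy (low modes after Grimme, 1 atm) above the separated molecules at ωB97M-V/def2-TZVP//B3LYP-D3(BJ)/def2-SVP in the gas phase. A change of standard state gives a barrier of 24.8 kcal/mol in free energy (harmonic, 1 M) above the separated molecules at ωB97M-V/def2-TZVP//B3LYP-D3(BJ)/def2-SVP in the gas phase. With the low modes treated as well, the figure is a barrier of 25.3 kcal/mol in free energy (low modes after Grimme, 1 M) above the separated molecules at ωB97M-V/def2-TZVP//B3LYP-D3(BJ)/def2-SVP in the gas phase.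

Side by side, the barrier in electronic energy above the separated molecules in the gas phase, always with the saddle point and the minima on both sides as optimised at B3LYP-D3(BJ)/def2-SVP, comes to 7.3 kcal/mol at B3LYP-D3(BJ)/def2-SVP, 14.0 kcal/mol at B3LYP/6-31G(d), 11.0 kcal/mol at ωB97X-D/def2-SVP and 14.0 kcal/mol at ωB97M-V/def2-TZVP. Measured against the geometry's own level, in electronic energy in the gas phase, the change from B3LYP-D3(BJ)/def2-SVP to B3LYP/6-31G(d)//B3LYP-D3(BJ)/def2-SVP raises the barrier, counted from the separated molecules, by 6.7 kcal/mol. Likewise, in electronic energy in the gas phase, the change from B3LYP-D3(BJ)/def2-SVP to ωB97X-D/def2-SVP//B3LYP-D3(BJ)/def2-SVP raises the barrier, counted from the separated molecules, by 3.7 kcal/mol.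

Solvent comes last: going from the gas phase to a conductor-like polarizable continuum model of toluene at B3LYP-D3(BJ)/def2-SVP, in electronic energy, raises the barrier, counted from the separated molecules, by 2.1 kcal/mol. In the second model, going from the gas phase to the SMD (solvation model based on density) continuum model of toluene at B3LYP-D3(BJ)/def2-SVP, in electronic energy, raises the barrier, counted from the separated molecules, by 1.1 kcal/mol. Turning to the other solvent, going from the gas phase to a conductor-like polarizable continuum model of acetonitrile at B3LYP-D3(BJ)/def2-SVP, in electronic energy, raises the barrier, counted from the separated molecules, by 3.7 kcal/mol. Finally, going from the gas phase to the SMD (solvation model based on density) continuum model of acetonitrile at B3LYP-D3(BJ)/def2-SVP, in electronic energy, raises the barrier, counted from the separated molecules, by 3.2 kcal/mol.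

The step ends on a -51.8 kcal/mol reaction energy in electronic energy between the minima at the two ends of the path at ωB97M-V/def2-TZVP//B3LYP-D3(BJ)/def2-SVP in the gas phase. The geometry's level gives a -51.1 kcal/mol reaction energy in electronic energy between the minima at the two ends of the path at B3LYP-D3(BJ)/def2-SVP in the gas phase. The full reaction shows a -62.2 kcal/mol reaction energy in electronic energy between the separate, relaxed molecules of the two sides at ωB97M-V/def2-TZVP//B3LYP-D3(BJ)/def2-SVP in the gas phase. The blind forecast of -42.0 kcal/mol for the reaction energy in electronic energy between the separate, relaxed molecules of the two sides at ωB97M-V/def2-TZVP//B3LYP-D3(BJ)/def2-SVP in the gas phase lies 20.2 kcal/mol over the calculated value.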